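`[CH2:6]=[CH2:9].NC(=O)[C:4](=O)[C:7](N)=O`

Student: How high is the barrier when ethene slips into a carbon-carbon bond of this ketodiamide, and how does the number depend on the level it is quoted at?

Tutor: Start with the ring. At the saddle point the reacting atoms C4, C7, C6 and C9 form a ring of four atoms. Two of them come from the alkene `[CH2:6]=[CH2:9]`, the other two from `NC(=O)[C:4](=O)[C:7](N)=O`, where C4 is the ketone carbon and C7 the carbon of one amide group. Read the product `NC(=O)[C:4](=O)[CH2:9][CH2:6][C:7](N)=O` against these. C9-C4 forms and C6-C7 forms, C7-C4 breaks, and C9-C6 drops to a single bond. The two methylene groups thus end up between the ketone carbon and the amide carbon that were neighbours at the start.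

The saddle point and the minima on both sides of it were optimised at B3LYP-D3(BJ)/def2-SVP in the gas phase. The other levels are single points on those geometries. A word on convention comes next: unless something else is named, an energy here is an electronic energy at B3LYP-D3(BJ)/def2-SVP in the gas phase, and a barrier is counted from the separated molecules.

What does leaving the geometry's own level do to the barrier? Take the same basis set to begin with: set against B3LYP-D3(BJ)/def2-SVP, B3LYP/def2-SVP//B3LYP-D3(BJ)/def2-SVP raises the barrier, counted from the separated molecules, by 6.6 kcal/mol, both in electronic energy in the gas phase. Then comes the level that differs in both parts of its name: set against B3LYP-D3(BJ)/def2-SVP, M06-2X/def2-TZVP//B3LYP-D3(BJ)/def2-SVP raises the barrier, counted from the separated molecules, by 1.3 kcal/mol, both in electronic energy in the gas phase.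

And how high is the barrier itself at each level? For the geometry's own level the calculation gives a 47.7 kcal/mol barrier in electronic energy above the separated molecules at B3LYP-D3(BJ)/def2-SVP in the gas phase. The single point with the same basis set yields a 54.3 kcal/mol barrier in electronic energy above the separated molecules at B3LYP/def2-SVP//B3LYP-D3(BJ)/def2-SVP in the gas phase. The remaining single point comes out as a 49.0 kcal/mol barrier in electronic energy above the separated molecules at M06-2X/def2-TZVP//B3LYP-D3(BJ)/def2-SVP in the gas phase.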